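In `O=[CH:9][NH:6]N[C:7](O)=[O:8]>>O=[CH:9][O:8][C:7]1(O)N[NH:6]1`, the bonds to make are N6-C7 and C9-O8, the bond to break is N6-C9, and C7-O8 drops to a single bond.

The steps of its class are taken from two public data sets and computed anew: those in which the same pattern of bonds between the same elements forms, breaks and changes in order.

What is the reactant? It is a neutral open chain built on two bonded nitrogens, with a carbonyl carbon on each of them. N6 bears one hydrogen and the formyl carbon C9, which carries a hydrogen and a doubly bound oxygen. The second nitrogen carries no label; it bears one hydrogen and C7. C7 is the carbon of a carboxylic acid group, holding a hydroxyl group and the doubly bound O8.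

How are the atoms that must meet placed along the chain? N6 and C7 are separated by the unlabelled nitrogen alone. C9 and O8 are separated by three atoms: N6, the unlabelled nitrogen and C7.

Which ring do the reacting atoms form at the saddle point? It is a ring of four atoms, running through N6, C7, O8 and C9.

What is new in the product? A three-membered ring of C7, N6 and the unlabelled nitrogen has closed, and the bond between the two nitrogens is part of it. C7 now bears four single bonds: to both ring nitrogens, to its hydroxyl group and to O8. O8 links C7 to C9, and the formyl group, with its hydrogen and doubly bound oxygen intact, now sits on oxygen as a formate ester. N6 bears its hydrogen and the two ring bonds.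

The geometries come from B3LYP-D3(BJ)/def2-SVP; the barriers, electronic energies in the gas phase, count from the minimum at the reactant end of the path. -0.2 kcal/mol: by so much this step's barrier moves from M06-2X/def2-TZVP, 86.5 kcal/mol, to ωB97M-V/def2-TZVP, 86.3 kcal/mol. The class's own record, 96 steps computed alike: a median move of -0.6 kcal/mol, eight of ten from -2.4 kcal/mol to +0.5 kcal/mol: this step lies inside that span. In eight of ten or more of these steps the class's median, added to the barrier at M06-2X/def2-TZVP, gave the barrier at ωB97M-V/def2-TZVP to within 1.8 kcal/mol: on a next step of the class computed alike allow for that much. For this step too the sum came within the allowance: 85.9 kcal/mol, 0.4 kcal/mol from its barrier at ωB97M-V/def2-TZVP; without the median added the miss is 0.2 kcal/mol; this step is itself among the 96 steps counted.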